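Question: what does the transition state of the step below look like, and how much energy does it take to reach it?

The forecaster saw the drawn structures and the bonds that change, and it saw no number from the calculation. The step as drawn is `c1ccc([N+:6](=[CH2:5])[O-:9])cc1.c1coc([C:4]#[CH:8])c1>>c1ccc([N:6]2[CH2:5][CH:8]=[C:4](c3ccco3)[O:9]2)cc1`. As drawn, from left to right, this step is a 1,3-dipolar cycloaddition of a nitrone to an alkyne. Partner A is `[CH2:5]=[N+:6]([O-:9])c1ccccc1`, which bears C5, N6 and O9, and partner B is `[CH:8]#[C:4]c1ccco1`, which bears C4 and C8.

Reading the drawing, partner A is a chain of three atoms: the methylene carbon C5, the nitrogen N6, which carries a phenyl ring and a formal positive charge, and the oxygen O9, which carries a formal negative charge. Partner B has a terminal carbon C8 triple-bonded to C4, and C4 carries a furan ring. Two bonds form, C5-C8 and O9-C4, and they close a five-membered ring of C5, N6, O9, C4 and C8. C5-N6 drops to a single bond. C8-C4 is triple in partner B and double in the product. In the product C4 bears the furan ring and is bonded to O9, while C8 keeps its hydrogen and is bonded to C5, so the furan ring ends up next to the ring oxygen.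

The forecaster reasoned that the furan ring should donate into C4 and ease the charge developing there. It expected that same donation to make C5-C8 the shorter of the two forming bonds at the transition state, with O9-C4 trailing. The forecaster thought that the phenyl ring would temper the reactivity of partner A by delocalising a lone pair on N6, a mistaken premise, since the formally positive N6 of the nitrone has no lone pair. It expected the barrier to sit near the middle of the range for steps of this kind. The forecaster expected an early transition state, since a linear alkyne should meet partner A with both new bonds still long.

Three things are now asked of the calculation: the lengths of the forming bonds at the saddle point, how far those bonds have come there, and the height of the climb. The search ends at a saddle point with a single imaginary frequency of 363i cm-1, and the path has a single stage.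

Geometry is the natural place to begin. The optimised structure has C5-C8 measuring 2.16 Å at the transition state; the forecast of 2.20 Å for C5-C8 proved 0.04 Å too long, which counts as a hit. The other forming bond stands with O9-C4 measuring 2.37 Å; the forecast of 2.35 Å for O9-C4 proved 0.02 Å too short, which counts as a hit. For scale, the calculation adds C5-C8 measuring 1.51 Å at the product end of the path and O9-C4 measuring 1.37 Å.

The electronic side of the same structure comes next. The charges are IAO charges and the bond orders are of Wiberg's kind, in the IAO basis, at B3LYP-D3(BJ)/def2-SVP. The forming bonds stand with a C5-C8 bond order of 0.35 at the transition state and an O9-C4 bond order of 0.19. Among the bonds already in place, the structure has a C5-N6 bond order of 1.37, a C8-C4 bond order of 2.47 and an N6-O9 bond order of 1.26. C5-C8 has made 34% of its change in bond order, and O9-C4 has made 18% of its change in bond order. On average the two forming bonds stand at 26% of their change in bond order.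

Where on the path does the saddle point lie? The blind forecast that the transition state would be early holds: the saddle point is early. C5-C8 is further along than O9-C4 at the transition state, and along the path C5-C8 changes before O9-C4. In the motion across the saddle point, C5-C8 makes up 80% of the stretching of the two forming bonds in the imaginary mode, and O9-C4 makes up 20% of the stretching of the two forming bonds in the imaginary mode.

The orbitals of the separated partners are the next item. Partner A has the HOMO of partner A at -6.2 eV at B3LYP-D3(BJ)/def2-SVP and the LUMO of partner A at -1.6 eV at B3LYP-D3(BJ)/def2-SVP. Partner B has the HOMO of partner B at -6.2 eV at B3LYP-D3(BJ)/def2-SVP and the LUMO of partner B at -0.9 eV at B3LYP-D3(BJ)/def2-SVP. Across the two partners, the gap from the HOMO of partner A to the LUMO of partner B at B3LYP-D3(BJ)/def2-SVP, 5.3 eV, is larger than the gap from the HOMO of partner B to the LUMO of partner A at B3LYP-D3(BJ)/def2-SVP, 4.6 eV. As for charge between the partners, partner A has given up 0.03 e of charge at the transition state, and partner B has taken up 0.03 e of charge at the transition state.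

Now the energy. What follows is electronic energy at ωB97M-V/def2-TZVP on geometries from B3LYP-D3(BJ)/def2-SVP in the gas phase, with each barrier counted from the separated molecules, wherever nothing else is named. The step as a whole comes with a reaction energy that comes to -55.1 kcal/mol between the separate, relaxed molecules of the two sides, in electronic energy at ωB97M-V/def2-TZVP//B3LYP-D3(BJ)/def2-SVP in the gas phase. Splitting the climb into its parts, the 7.9 kcal/mol of electronic energy to distort partner A, the 7.4 kcal/mol of electronic energy to distort partner B and the electronic interaction energy of -12.2 kcal/mol between them add up to the barrier of 3.1 kcal/mol in electronic energy above the separated molecules at B3LYP-D3(BJ)/def2-SVP in the gas phase. A continuum around the molecules enters here. Going from the gas phase to the SMD (solvation model based on density) continuum model of toluene at B3LYP-D3(BJ)/def2-SVP, in electronic energy, raises the barrier, counted from the separated molecules, by 1.2 kcal/mol. Going from the gas phase to the SMD (solvation model based on density) continuum model of acetonitrile at B3LYP-D3(BJ)/def2-SVP, in electronic energy, raises the barrier, counted from the separated molecules, by 1.3 kcal/mol.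

The last question is the height of the climb across methods. The barrier in electronic energy above the separated molecules in the gas phase, always with the saddle point and the minima on both sides as optimised at B3LYP-D3(BJ)/def2-SVP, comes to 3.1 kcal/mol at B3LYP-D3(BJ)/def2-SVP, 9.1 kcal/mol at B3LYP/6-31G(d), 2.1 kcal/mol at PBE0-D3(BJ)/def2-SVP, 9.6 kcal/mol at ωB97X-D/6-311+G(d,p) and 9.3 kcal/mol at ωB97M-V/def2-TZVP. The blind forecast of 16.0 kcal/mol for the barrier in electronic energy above the separated molecules at ωB97M-V/def2-TZVP//B3LYP-D3(BJ)/def2-SVP in the gas phase proved 6.7 kcal/mol too high.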